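What could the forecaster see, and what not? It saw the drawn reactant `C=[CH:4][C@:8](C)(N)[CH2:9][CH:5]=O`, the two drawn products `C[C:8](N)=[CH2:9]` and `C=[CH:4][CH:5]=O`, and which bonds change. It saw no energy, no length and no bond order. From the drawing alone anyone can read this: C8 is a quaternary carbon that bears a methyl group, an amino group, the vinyl carbon C4 and the methylene carbon C9. C9 is joined to the aldehyde carbon C5. In the step C8-C4 breaks. C9-C5 breaks too. C5-C4 forms. The reacting atoms C4, C8, C9 and C5 make a ring of four atoms at the transition state.

How did the reasoning go from there? The forecaster reasoned that a four-centre array gives poor orbital overlap, and it reasoned that the intrinsic cost should therefore be high. The forecaster argued that the amino group on C8 would support positive character there as the vinyl carbon departs. It thought that the carbonyl carbon C5 would be a good electrophilic partner for the incoming C4. The forecaster concluded that such a separation of charge should bring the barrier below the cost of a purely thermal four-centre shift, but that the step would still not be an easy thermal process. The forecaster pictured the breaking link from C8 to C4 as considerably stretched, and it pictured the new link from C5 to C4 as only partly made. It expected both changes to be of similar extent, so that the transition state would lie midway between reactant and products.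

What has to be known before anything else? The geometry of the saddle point. Is it a true saddle point at all? The optimised structure has a single imaginary frequency of 590i cm-1. How long is the new bond there? The calculation finds C5-C4 at 1.87 Å at the transition state, on its way to C5-C4 at 1.48 Å at the product end of the path. On this distance, the blind forecast of 2.10 Å for C5-C4 at the transition state was 0.23 Å too long. And the bond to the quaternary carbon? It starts as C8-C4 at 1.52 Å at the reactant end of the path and stands as C8-C4 at 2.25 Å at the transition state. The forecast of 2.20 Å for C8-C4 was 0.05 Å too short, which counts as a hit. The third bond of the list is still to be asked about: the saddle point shows C9-C5 at 1.56 Å.

Lengths are one measure; how the bonding itself has changed is another question, and it needs a definition: the charges are IAO charges and the bond orders are of Wiberg's kind, in the IAO basis. By that measure, C5-C4 stands at 54% of its change in bond order at the transition state, and C8-C4 stands at 73% of its change in bond order. For the remaining bond, C9-C5 stands at 12% of its change in bond order. Over all of them, the three forming and breaking bonds have made 46% of their change in bond order on average. Where on the path does that put the saddle point? The blind forecast that the transition state would be central holds: the saddle point is central.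

What remains is the height of the climb, and a height means nothing until its convention is fixed: energies are given in electronic energy at B3LYP-D3(BJ)/def2-SVP in the gas phase, unless something else is named, and a barrier is counted from the minimum at the reactant end of the path. Do other functionals on the same geometries give another value? One of them yields a barrier in electronic energy above the minimum at the reactant end of the path at M06-2X/def2-TZVP//B3LYP-D3(BJ)/def2-SVP in the gas phase that comes to 66.3 kcal/mol. A second one yields a barrier in electronic energy above the minimum at the reactant end of the path at ωB97M-V/def2-TZVP//B3LYP-D3(BJ)/def2-SVP in the gas phase that comes to 66.6 kcal/mol. The geometry's own level has a barrier in electronic energy above the minimum at the reactant end of the path at B3LYP-D3(BJ)/def2-SVP in the gas phase that comes to 61.4 kcal/mol. Against that value, the blind forecast of 45.0 kcal/mol for the barrier in electronic energy above the minimum at the reactant end of the path at B3LYP-D3(BJ)/def2-SVP in the gas phase was 16.4 kcal/mol too low.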